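`Fc1cccc([N:9]=[N+:2]=[N-:6])c1.C/[CH:1]=[CH:3]/C=O`

Two bonds have to be made: N9-C3 forms and N6-C1 forms. Nothing on the drawn structures has to be cut outright. What has to be known about the partners? The azide is `Fc1cccc([N:9]=[N+:2]=[N-:6])c1`, with N9 on the fluorinated aryl ring, N2 in the middle and N6 at the open end. The alkene is `C/[CH:1]=[CH:3]/C=O`, where C1 bears the methyl group and C3 bears the aldehyde group. C3-C1 and N9-N2 each drop to a single bond as the two nitrogen ends attach, and the outcome is `C[C@H:1]1[N:6]=[N:2][N:9](c2cccc(F)c2)[C@@H:3]1C=O`, a five-membered ring as drawn, with the aryl-bearing nitrogen next to the carbon that holds the aldehyde group.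

What does the saddle point look like? There the reacting atoms form a ring of five atoms, and the enal is s-trans. Where does this geometry come from? The saddle point and the minima on both sides were optimised at B3LYP-D3(BJ)/def2-SVP in the gas phase; each further level is a single point on those structures.

Two things are then open. How high is the barrier at the geometry's own level, and what do the other four levels make of the same stationary points? Before any energy is quoted its convention has to be fixed: energies are given in electronic energy at B3LYP-D3(BJ)/def2-SVP in the gas phase, unless something else is named, and a barrier is counted from the separated molecules.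

On the first of these, the barrier in electronic energy above the separated molecules in the gas phase, always with the saddle point and the minima on both sides as optimised at B3LYP-D3(BJ)/def2-SVP, comes to 13.0 kcal/mol at B3LYP-D3(BJ)/def2-SVP, 19.4 kcal/mol at B3LYP/6-31G(d), 18.5 kcal/mol at M06-2X/6-311+G(d,p), 16.4 kcal/mol at PBE0-D3(BJ)/def2-TZVP and 19.6 kcal/mol at ωB97M-V/def2-TZVP.

How much energy separates the two sides of the reaction? At the geometry's own level the calculation finds a reaction energy in electronic energy between the separate, relaxed molecules of the two sides at B3LYP-D3(BJ)/def2-SVP in the gas phase that comes to -23.3 kcal/mol. The plain variant with the other basis set yields a reaction energy in electronic energy between the separate, relaxed molecules of the two sides at B3LYP/6-31G(d)//B3LYP-D3(BJ)/def2-SVP in the gas phase that comes to -17.1 kcal/mol. Next stands a reaction energy in electronic energy between the separate, relaxed molecules of the two sides at M06-2X/6-311+G(d,p)//B3LYP-D3(BJ)/def2-SVP in the gas phase that comes to -27.6 kcal/mol. Then comes a reaction energy in electronic energy between the separate, relaxed molecules of the two sides at PBE0-D3(BJ)/def2-TZVP//B3LYP-D3(BJ)/def2-SVP in the gas phase that comes to -26.2 kcal/mol. The remaining single point has a reaction energy in electronic energy between the separate, relaxed molecules of the two sides at ωB97M-V/def2-TZVP//B3LYP-D3(BJ)/def2-SVP in the gas phase that comes to -27.2 kcal/mol.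

What remains to ask is how far each barrier stands from that of the geometry's own level, taken in the same order of levels. To begin, set against B3LYP-D3(BJ)/def2-SVP, B3LYP/6-31G(d)//B3LYP-D3(BJ)/def2-SVP raises the barrier, counted from the separated molecules, by 6.4 kcal/mol, both in electronic energy in the gas phase. Next in line, set against B3LYP-D3(BJ)/def2-SVP, M06-2X/6-311+G(d,p)//B3LYP-D3(BJ)/def2-SVP raises the barrier, counted from the separated molecules, by 5.5 kcal/mol, both in electronic energy in the gas phase. Then, set against B3LYP-D3(BJ)/def2-SVP, PBE0-D3(BJ)/def2-TZVP//B3LYP-D3(BJ)/def2-SVP raises the barrier, counted from the separated molecules, by 3.4 kcal/mol, both in electronic energy in the gas phase. Finally, set against B3LYP-D3(BJ)/def2-SVP, ωB97M-V/def2-TZVP//B3LYP-D3(BJ)/def2-SVP raises the barrier, counted from the separated molecules, by 6.6 kcal/mol, both in electronic energy in the gas phase.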